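`[CH:1]#[N+:6][NH-:2].CC(=O)C1=CC(=O)[CH:4]=[CH:7]C1=O`

Two new bonds have to be made in this step, C1-C4 and N2-C7, and no bond is broken outright. To fix the names, partner A is `[CH:1]#[N+:6][NH-:2]`, which bears C1, N2 and N6, and partner B is `CC(=O)C1=CC(=O)[CH:4]=[CH:7]C1=O`, which bears C4 and C7. The labelled reaction is `[CH:1]#[N+:6][NH-:2].CC(=O)C1=CC(=O)[CH:4]=[CH:7]C1=O>>CC(=O)C1=CC(=O)[C@@H:4]2[CH:1]=[N:6][NH:2][C@@H:7]2C1=O`.

As drawn, partner A is a chain of three heavy atoms. Its terminal carbon C1 is triply bonded to the central N6, which carries the formal positive charge, and N6 is singly bonded to N2, which carries the formal negative charge. In partner B, C4 and C7 are the two ends of a ring double bond, each of them next to a ring carbonyl group. The other ring double bond bears the acetyl group and takes no part in the change. When both new bonds close, C1, N6, N2, C7 and C4 make up a five-membered ring fused to the six-membered carbocycle. In the drawn product C1-N6 drops to a double bond and C4-C7 drops to a single bond.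

Several things are left open by the drawings. Does the ring close in a single event? How near have the two ends of partner A come to C4 and C7 at the saddle point? In which direction do electrons move between the partners?

On the course of the reaction, the path runs in one stage. The optimised saddle point, in which the reacting atoms form a ring of five atoms, has lengths of 2.28 Å for C1-C4 and 2.39 Å for N2-C7 at the transition state. For reference, the finished ring shows C1-C4 at 1.53 Å at the product end of the path and N2-C7 at 1.46 Å.

How much bonding goes with these distances? Here charges are IAO charges and bond orders are Wiberg bond orders in the IAO basis, at B3LYP-D3(BJ)/def2-SVP. By this count, the bond order of C1-C4 at the transition state, 0.25, and that of N2-C7, 0.21, are about the same. Measured against the product, the two forming bonds have made 24% of their change in bond order on average at the transition state. The alkene of partner B keeps a C4-C7 bond order of 1.55. On its place along the path, this is an early transition state.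

Which partner supplies the electrons? For the frontier orbitals, the gap from the HOMO of partner B to the LUMO of partner A at B3LYP-D3(BJ)/def2-SVP, 6.7 eV, is larger than the gap from the HOMO of partner A to the LUMO of partner B at B3LYP-D3(BJ)/def2-SVP, 2.5 eV. The charge balance points the same way, because partner A has given up 0.17 e of charge at the transition state.

How high is the climb, and where does the step end? On conventions, unless something else is named, an energy here is a free energy (low modes after Grimme, 1 atm) at ωB97M-V/def2-TZVP on geometries from B3LYP-D3(BJ)/def2-SVP in the gas phase, and a barrier is counted from the complex of the two partners. The calculation finds a 9.7 kcal/mol barrier in free energy (low modes after Grimme, 1 atm) above the complex of the two partners at ωB97M-V/def2-TZVP//B3LYP-D3(BJ)/def2-SVP in the gas phase. How does this depend on the functional and the basis set? Across the methods tried, the barrier in free energy (low modes after Grimme, 1 atm) above the complex of the two partners in the gas phase, always with the saddle point and the minima on both sides as optimised at B3LYP-D3(BJ)/def2-SVP, comes to 8.4 kcal/mol at B3LYP-D3(BJ)/def2-SVP, 7.4 kcal/mol at B3LYP-D3(BJ)/6-31G(d), 8.9 kcal/mol at B3LYP-D3(BJ)/def2-TZVP, 9.6 kcal/mol at ωB97X-D/def2-SVP and 9.7 kcal/mol at ωB97M-V/def2-TZVP. Ring closure ends with a reaction energy in free energy (low modes after Grimme, 1 atm) between the minima at the two ends of the path at ωB97M-V/def2-TZVP//B3LYP-D3(BJ)/def2-SVP in the gas phase that comes to -49.7 kcal/mol.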